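Notes for later, on a forecast made blind. The forecaster could see the structures, the bonds that change, the level, the medium and what was being asked. It could see no number from the calculation, so every energy and every length below was hidden from it.

The step as drawn: `C[C:1]#[N+:2][CH2-:5].CC(C)[C:7]#[CH:3]>>CC(C)[C:7]1=[CH:3][C:1](C)=[N:2][CH2:5]1`. The step drawn here, read from left to right, is a 1,3-dipolar cycloaddition of a nitrile ylide to an alkyne. Partner A is `[CH2-:5][N+:2]#[C:1]C`, which bears C1, N2 and C5, and partner B is `[CH:3]#[C:7]C(C)C`, which bears C3 and C7.

Reading the drawing first. In partner A, C1 carries the methyl group and is triply bonded to the cationic N2, and N2 carries the carbanionic methylene C5. In partner B, the triple bond C3-C7 joins the terminal carbon C3 to C7, which carries the isopropyl group. Two bonds form, C1-C3 and C5-C7. The product is a five-membered ring. Its members run C1, N2, C5, C7, C3, and C3-C7 and C1-N2 are drawn there as double bonds.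

Now the forecast. From the structures one would expect a very high-lying filled orbital at the carbanionic C5. The main interaction should then be donation from C5 into the empty orbital of the alkyne, with a weaker return at C1. That donation alone would pull C5 toward C7. The forecaster reasoned that the branched isopropyl group on C7 would push C5 away. It reasoned that the bare C3 could reach C1 unhindered. The forecaster expected C1-C3 to come out somewhat shorter than C5-C7. It argued that so reactive a dipole should commit with both bonds still stretched. On the barrier, the forecaster judged the alkyne to be electron-rich and the electronic match to be moderate. It expected the isopropyl group at C7 to add to the climb. The forecaster reasoned that so strongly exergonic a closure should reach its transition state early. It pictured a transition state that would resemble the two partners.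

Now the calculation, beginning with the geometry of the saddle point, which has C1-C3 at 2.45 Å at the transition state. The forecast of 2.28 Å for C1-C3 proved 0.17 Å too short. The second forming bond comes in with C5-C7 at 2.53 Å. The forecast of 2.45 Å for C5-C7 proved 0.08 Å too short, which counts as a hit. Side by side, C1-C3 at the transition state, 2.45 Å, is shorter than C5-C7, 2.53 Å. For scale, the closed ring has C1-C3 at 1.48 Å at the product end of the path and C5-C7 at 1.51 Å.

A convention for what comes next: the bond orders are of Wiberg's kind, in the IAO basis and the charges are IAO charges, at B3LYP-D3(BJ)/def2-SVP. The saddle point carries a bond order of 0.21 for C1-C3 at the transition state and a bond order of 0.20 for C5-C7. The bonds within the partners stand at a bond order of 2.65 for C3-C7 and a bond order of 1.45 for C5-N2. In terms of progress, C1-C3 has made 18% of its change in bond order, and C5-C7 has made 19% of its change in bond order. The two forming bonds have made 19% of their change in bond order on average. The blind forecast that the transition state would be early holds: this is an early transition state. The structure also has a synchronicity of 0.97 at the transition state. At the transition state, C5-C7 and C1-C3 are about equally far along. The path has a single stage.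

Energies next, with one convention for all of them: unless the sentence names something else, read every energy as free energy (low modes after Grimme, 1 M) at ωB97M-V/def2-TZVP on geometries from B3LYP-D3(BJ)/def2-SVP in the gas phase and every barrier as measured from the complex of the two partners. On the frontier orbitals, the gap from the HOMO of partner A to the LUMO of partner B at B3LYP-D3(BJ)/def2-SVP, 6.4 eV, is smaller than the gap from the HOMO of partner B to the LUMO of partner A at B3LYP-D3(BJ)/def2-SVP, 7.1 eV. As for the cost of bending the partners into their saddle-point shapes, the electronic distortion energy of partner A at B3LYP-D3(BJ)/def2-SVP in the gas phase, 9.7 kcal/mol, is larger than that of partner B, 7.0 kcal/mol. Against that cost stands an electronic interaction energy of -9.7 kcal/mol between the two distorted partners at the transition state at B3LYP-D3(BJ)/def2-SVP in the gas phase. The whole step has a reaction energy that comes to -84.9 kcal/mol between the minima at the two ends of the path, in free energy (low modes after Grimme, 1 M) at ωB97M-V/def2-TZVP//B3LYP-D3(BJ)/def2-SVP in the gas phase.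

Back to the barrier itself, where one set of structures, the saddle point and the minima on both sides as optimised at B3LYP-D3(BJ)/def2-SVP, gives a barrier in free energy (low modes after Grimme, 1 M) above the complex of the two partners in the gas phase of 12.9 kcal/mol at B3LYP-D3(BJ)/def2-SVP, 15.9 kcal/mol at B3LYP/6-31G(d), 13.5 kcal/mol at M06-2X/6-31G(d), 15.1 kcal/mol at ωB97X-D/6-311+G(d,p) and 14.7 kcal/mol at ωB97M-V/def2-TZVP. The blind forecast of 11.0 kcal/mol for the barrier in free energy (low modes after Grimme, 1 M) above the complex of the two partners at ωB97M-V/def2-TZVP//B3LYP-D3(BJ)/def2-SVP in the gas phase proved 3.7 kcal/mol too low.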